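`C/[N:5]=[N+:2](\C)[N-:8]c1ccccc1F.Cl[C:4]#[CH:3]>>C[N:5]1[N:2](C)[N:8](c2ccccc2F)[CH:3]=[C:4]1Cl`

`C/[N:5]=[N+:2](\C)[N-:8]c1ccccc1.Cl[C:4]#[CH:3]>>C[N:5]1[N:2](C)[N:8](c2ccccc2)[CH:3]=[C:4]1Cl`

The pair shown is made of two reactions of a single class: from left to right as drawn, a 1,3-dipolar cycloaddition of an azimine to an alkyne each time.

In the 2-fluorophenyl member and in the phenyl member alike, the left-hand side holds two molecules: an azimine and the same alkyne, whose C4 carries chlorine and whose C3 carries hydrogen, with a triple bond between these two carbons. Each azimine is an open chain of three nitrogen atoms, N5, N2 and N8. N5 carries a methyl group and is joined to N2 by a double bond; N2 carries a second methyl group and a formal positive charge; N8 carries a formal negative charge and the aryl group. The right-hand side holds one molecule, built around a ring of five atoms: N5, N2, N8, C3 and C4. Two bonds are new on that side, N5-C4 and N8-C3, and they close the ring. N5-N2 drops to a single bond, and C4-C3 is drawn as a double bond where the left-hand side has a triple bond. The formal charges on N2 and N8 are gone. The one group that is changed is the aryl group on N8: 2-fluorophenyl in the 2-fluorophenyl member, phenyl in the phenyl member. On the left-hand side it sits on N8, an end of the chain; on the right-hand side it sits on N8 as a ring atom, bonded to N2 and C3. N8 is thus an atom whose bonds change. The fluorine atom stands on the aryl carbon adjacent to the carbon bonded to N8, on each side.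

Reaction energies are ranked with their signs, the more negative being the lower, and not ranked at 1.0 kcal/mol or less apart; for both members the reaction energy is taken between the separate, relaxed molecules of the two sides, right-hand side less left-hand side; only the kind of energy changes; level and medium stay B3LYP-D3(BJ)/def2-SVP and the gas phase; the same structures, optimised at B3LYP-D3(BJ)/def2-SVP, are used for both kinds of energy, and the harmonic frequencies come from that level; each free energy is that of ideal gases at 1 atm and 298.15 K; where two molecules become one, the free motion of two is traded for vibration in one, and the entropy so lost puts the reaction energy in free energy above the electronic one. For the reaction energy in electronic energy the calculation returns -63.5 kcal/mol for the 2-fluorophenyl member and -61.5 kcal/mol for the phenyl member: a difference of 2.0 kcal/mol, and the 2-fluorophenyl member lies lower. In free energy, -47.8 kcal/mol is computed as the reaction energy of the 2-fluorophenyl member, -46.2 kcal/mol as that of the phenyl member; the two differ by 1.6 kcal/mol, with the 2-fluorophenyl member the lower. The phenyl member's reaction energy less the 2-fluorophenyl member's equals the energy of an exchange on paper, in which the phenyl member's reaction runs forwards and the 2-fluorophenyl member's backwards. The 2-fluorophenyl member's reaction energy shifts by +15.7 kcal/mol between electronic energy and free energy; the phenyl member's shifts by +15.3 kcal/mol; that takes the difference from +2.0 kcal/mol to +1.6 kcal/mol: a change of 0.4 kcal/mol. In this class, where 570 pairs of 377 reactions are counted, this change of the kind of energy shifts a reaction energy by 17.1 kcal/mol and the difference within a pair by 0.7 kcal/mol, median sizes; in eight pairs out of ten the difference changes by at most 1.3 kcal/mol; for the 447 pairs that can be ranked in electronic energy, the ranking in free energy is the same in 418, reversed in 1 and too close to call in 28; this pair is part of that count. If the pair is a new one of this class, the difference in free energy can be put equal to the one in electronic energy, a rule that is off by 1.3 kcal/mol or less eight times out of ten; in 418 of the 447 ranked pairs the lower member stays the same; the 0.7 kcal/mol of a difference compares with 17.1 kcal/mol for a reaction energy on its own: at least double; the counts compare one setting with the other and give no verdict on the harmonic treatment. This pair: a change of 0.4 kcal/mol in the difference, within the 1.3 kcal/mol that covers eight pairs in ten; in electronic energy as in free energy, the lower reaction energy belongs to the 2-fluorophenyl member.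

How often such an estimate holds was counted on some computed cases of the class; for further cases it may hold less often.

With the geometries unchanged, a better level, ωB97M-V/def2-TZVP, gives electronic reaction energies of -62.4 kcal/mol for the 2-fluorophenyl member and -63.2 kcal/mol for the phenyl member. By those values the two reaction energies are too close to rank. In free energy, by the same corrections as above, they become -46.7 kcal/mol for the 2-fluorophenyl member and -47.9 kcal/mol for the phenyl member, so there the phenyl member has the lower reaction energy, the reverse of the order found above.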